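Let us put the reaction on the board, `C=CC(O)[N:1]([OH:4])[NH2:5]>>[H]/[N:5]=[N+:1](\[C@@H](O)C=C)[O-:4].[H][H]`, and begin with the first thought on seeing it. The forecaster pictured a single cyclic loss of dihydrogen from the reactant `C=CC(O)[N:1]([NH2:5])[OH:4]`. As drawn, H4 sits on the hydroxyl oxygen O4, H5 sits on the terminal nitrogen N5, and N1 joins the two heavy atoms. O4-H4 breaks, N5-H5 breaks, and H4-H5 forms. What remains is `[H]/[N:5]=[N+:1](/[O-:4])[C@@H](O)C=C`, drawn with a double bond from N1 to N5, a positive N1 and a negative O4, next to `[H][H]`. The reacting atoms H4, O4, N1, N5 and H5 close a ring of five atoms at the transition state.

Now the forecaster's argument for the barrier. The forecaster reasoned that a ring of this size should be easier to reach than a four-centre arrangement. It thought that the two hydrogens would still have to approach one another as nominally protic partners. The forecaster argued that two sigma bonds to heavy atoms would be giving way while the new bond between the hydrogens and the new pi bond between the nitrogens would be only partly made. To the forecaster, closed-shell eliminations of dihydrogen should be intrinsically costly, and the weak nitrogen-oxygen bond and the stabilised product were expected to give only limited relief. The forecaster judged that the vinyl and hydroxyl groups on the carbon next to N1 would be spectators, and it expected no help from them.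

Next its argument for the geometry. The forecaster expected the hydrogen-hydrogen distance to be short already at the saddle point, though still stretched against free dihydrogen. It thought that the breaking bonds would be stretched by a similar proportion of their reactant lengths. The forecaster reasoned that making and breaking would both be about midway, and it inferred that the saddle point should sit in the middle of the path.

We turn to the calculation, and we start with the geometry. For the new bond, the optimised saddle point has H4-H5 measuring 1.03 Å at the transition state, and we can set beside it H4-H5 measuring 0.76 Å at the product end of the path. The blind forecast of 1.02 Å for H4-H5 at the transition state was 0.01 Å too short, which counts as a hit.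

Then the bond from oxygen to its hydrogen. We start from O4-H4 measuring 0.97 Å at the reactant end of the path, and the computed saddle point has O4-H4 measuring 1.38 Å at the transition state. On this distance, the forecast of 1.30 Å for O4-H4 was 0.08 Å too short, which counts as a hit. For completeness we note the third bond of the ring, with N5-H5 measuring 1.02 Å at the reactant end of the path and N5-H5 measuring 1.44 Å at the transition state.

How far along is each bond? A word on bookkeeping before we answer: the charges are IAO charges and the bond orders are of Wiberg's kind, in the IAO basis, at B3LYP-D3(BJ)/def2-SVP. In these terms H4-H5 stands at 45% of its change in bond order at the transition state, N5-H5 stands at 49% of its change in bond order and O4-H4 stands at 51% of its change in bond order. Across the set, the three forming and breaking bonds have made 48% of their change in bond order on average, and the calculation assigns a synchronicity of 0.96 at the transition state. The two heavy-atom bonds of the ring take part as well, with an N1-N5 bond order of 1.32 at the transition state and an N1-O4 bond order of 1.21. As for where the saddle point lies, the blind forecast that the transition state would be central holds: the transition state is central.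

The hydrogens deserve a look too. H4 carries 0.33 e on H4 at the reactant end of the path and 0.08 e on H4 at the transition state. H5 carries 0.23 e on H5 at the reactant end of the path and 0.02 e on H5 at the transition state.

That leaves the energies, and we fix our convention: energies are given in electronic energy at M06-2X/def2-TZVP//B3LYP-D3(BJ)/def2-SVP in the gas phase, unless something else is named, and a barrier is counted from the minimum at the reactant end of the path. From end to end, the step comes with a 23.7 kcal/mol reaction energy in electronic energy between the minima at the two ends of the path at M06-2X/def2-TZVP//B3LYP-D3(BJ)/def2-SVP in the gas phase. The climb to the five-atom ring is a 66.3 kcal/mol barrier in electronic energy above the minimum at the reactant end of the path at M06-2X/def2-TZVP//B3LYP-D3(BJ)/def2-SVP in the gas phase. The blind forecast of 60.0 kcal/mol for the barrier in electronic energy above the minimum at the reactant end of the path at M06-2X/def2-TZVP//B3LYP-D3(BJ)/def2-SVP in the gas phase was 6.3 kcal/mol too low.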